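How far apart do the two methylene ends of this cation still stand at the top of the climb? The step as drawn is `CC[C+]([CH:2]=[CH2:6])[C:3](CC)=[CH2:5]>>CCC1=[C:3](CC)[CH2:5][CH2:6][CH+:2]1`.

As drawn, from left to right, this step is a 4 pi electrocyclic ring closure of a pentadienyl cation.

Start with the left side. One central carbon carries the formal positive charge and an ethyl group. Two arms branch from it. In one arm, C2 bears a hydrogen and is double-bonded to the methylene end C6. In the other, C3 bears a second ethyl group and is double-bonded to the methylene end C5.

Now the right side. The product holds a five-membered ring. C6-C5 is the new bond, and no bond is drawn as breaking. C6-C2 drops to a single bond, and so does C3-C5. The drawing places a new double bond between C3 and the old central carbon, with an ethyl group on each of those two atoms. The formal positive charge now stands on C2, which keeps its hydrogen.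

That leaves several open questions. How close have the two ends come at the transition state? How much of the new bond exists there, and what remains of the two drawn double bonds? Does either end take on positive charge as it moves in?

The optimised saddle point shows a C6-C5 distance of 2.31 Å at the transition state, and the finished ring has a C6-C5 distance of 1.53 Å at the product end of the path.

The charges are IAO charges and the bond orders are of Wiberg's kind, in the IAO basis, at B3LYP-D3(BJ)/def2-SVP.

At the saddle point, the new bond appears as C6-C5 with a bond order of 0.34 at the transition state, and C6-C5 has made 27% of its change in bond order. The two drawn double bonds appear in the same structure as C6-C2 with a bond order of 1.49 and C3-C5 with a bond order of 1.48.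

Now the two methylene ends. The reactant has a charge of -0.13 e on C6 at the reactant end of the path and a charge of -0.16 e on C5. The saddle point has a charge of -0.15 e on C6 at the transition state and a charge of -0.18 e on C5.

Where does this point lie on the way from reactant to product, and does anything interrupt the path? In the calculation, the transition state is early, and the path runs in one stage.

What remains is the cost of the climb and where the step ends. Energies are given in electronic energy at ωB97M-V/def2-TZVP//B3LYP-D3(BJ)/def2-SVP in the gas phase, unless something else is named, and a barrier is counted from the minimum at the reactant end of the path.

The ring closure has a barrier in electronic energy above the minimum at the reactant end of the path at ωB97M-V/def2-TZVP//B3LYP-D3(BJ)/def2-SVP in the gas phase that comes to 4.6 kcal/mol.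

The finished ring lies at a -31.3 kcal/mol reaction energy in electronic energy between the minima at the two ends of the path at ωB97M-V/def2-TZVP//B3LYP-D3(BJ)/def2-SVP in the gas phase.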